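Start with the groups in `CC[C@H:9]1[C:3](=O)[C:4](OC)=[C:5]1OC>>CC/[CH:9]=[C:5](/OC)[C:4](OC)=[C:3]=O`: the ring carbon C9 bears an ethyl group and one hydrogen, its neighbour C3 is a ketone carbonyl carbon, and C4 and C5, joined by the ring double bond, each bear a methoxy group. As drawn, from left to right, this step is an electrocyclic ring opening of a cyclobutenone to a vinylketene.

The starting material is a four-membered carbon ring that runs C3, C4, C5, C9 and back to C3. C3 holds the ketone oxygen and is bonded to C4 on one side and to C9 on the other. C5 stands between C4 and C9. C9 is the one stereocentre of the ring, with the ethyl group, its hydrogen, C3 and C5 around it. The two methoxy groups sit on neighbouring carbons, so each end of the ring double bond carries an oxygen.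

All four ring bonds take part in the change. The one bond that breaks is C3-C9, the single bond between the carbonyl carbon and the carbon with the ethyl group. No bond forms between new partners; the other three changes are changes of order along the chain of carbons that remains. C3-C4 rises to a double bond. C5-C9 rises to a double bond. C4-C5 drops to a single bond.

What is new in the product is an open chain with a ketene end at C3, which now bears the oxygen and a double bond to C4, and an alkene end at C9, which now bears the ethyl group, its hydrogen and a double bond to C5.

Both barriers count from the minimum at the reactant end of the path, at B3LYP-D3(BJ)/def2-SVP in the gas phase, with geometries and harmonic frequencies of that level; in this class one molecule passes through the saddle point. Added here is the change in zero-point energy, the energy that a molecule's vibrations keep even at absolute zero. This reaction's barrier: 30.2 kcal/mol in electronic energy, 28.6 kcal/mol with zero-point energy; the correction is -1.6 kcal/mol. Over 96 counted reactions of the class: a median of -1.6 kcal/mol, -1.8 kcal/mol to -1.4 kcal/mol for four in five. What to try on a further reaction of the class: take off 1.6 kcal/mol, allow a margin of 0.2 kcal/mol; at least four cases in five stayed inside that. 30.2 kcal/mol less 1.6 kcal/mol leaves 28.6 kcal/mol; computed: 28.6 kcal/mol; the gap, 0.0 kcal/mol, lies inside the margin.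

How often such an estimate holds was counted on some computed cases of the class; for further cases it may hold less often.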